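In `C=CC[N+:6](=[CH2:5])[O-:3]` the carbon C5 is a terminal methylene end, doubly bonded to N6. N6 carries a formal positive charge, the oxygen O3 with its formal negative charge, and an allyl group whose own double bond takes no part in the step. The partner `[CH2:7]=[CH2:4]` is ethene: C7 and C4 are two methylene ends with hydrogen as their only substituent. The product `C=CC[N:6]1[CH2:5][CH2:7][CH2:4][O:3]1` contains a saturated ring of five atoms, in which C5 is joined to C7 and O3 to C4, while the allyl group remains on N6.

Comparing the two sides gives the bookkeeping. C5-C7 forms and O3-C4 forms. C5-N6 drops to a single bond, and C7-C4 drops to a single bond as well. The formal charges on N6 and O3 are gone in the product. At the saddle point the reacting atoms O3, N6, C5, C7 and C4 make up a ring of five atoms.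

The structures say which bonds change, but they carry no energy. How high is the saddle point above the two separated molecules? How does that height depend on the level at which the energy is evaluated? The saddle point and the minima on both sides were optimised at B3LYP-D3(BJ)/def2-SVP, and every other level enters as a single point on those geometries. For the energies, the level is B3LYP-D3(BJ)/def2-SVP in the gas phase and the energies are given in electronic energy, unless something else is named; a barrier is counted from the separated molecules.

The optimisation's own energies yield a 6.7 kcal/mol barrier in electronic energy above the separated molecules at B3LYP-D3(BJ)/def2-SVP in the gas phase. The single points on these geometries come next, and one of them furnishes an 11.7 kcal/mol barrier in electronic energy above the separated molecules at B3LYP/6-31G(d)//B3LYP-D3(BJ)/def2-SVP in the gas phase. For the following level the result is a 5.9 kcal/mol barrier in electronic energy above the separated molecules at B3LYP-D3(BJ)/6-31G(d)//B3LYP-D3(BJ)/def2-SVP in the gas phase. The remaining level supplies an 8.3 kcal/mol barrier in electronic energy above the separated molecules at PBE0-D3(BJ)/def2-TZVP//B3LYP-D3(BJ)/def2-SVP in the gas phase.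

The second quantity is the energy of the ring product against the two starting molecules. The geometry's own level has a reaction energy in electronic energy between the separate, relaxed molecules of the two sides at B3LYP-D3(BJ)/def2-SVP in the gas phase that comes to -32.5 kcal/mol. In the same order of levels come next a reaction energy in electronic energy between the separate, relaxed molecules of the two sides at B3LYP/6-31G(d)//B3LYP-D3(BJ)/def2-SVP in the gas phase that comes to -30.4 kcal/mol, then a reaction energy in electronic energy between the separate, relaxed molecules of the two sides at B3LYP-D3(BJ)/6-31G(d)//B3LYP-D3(BJ)/def2-SVP in the gas phase that comes to -35.4 kcal/mol. The calculation closes the series with a reaction energy in electronic energy between the separate, relaxed molecules of the two sides at PBE0-D3(BJ)/def2-TZVP//B3LYP-D3(BJ)/def2-SVP in the gas phase that comes to -36.0 kcal/mol.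

What remains is the size of each shift of the barrier against the level of the geometry. In electronic energy in the gas phase, the change from B3LYP-D3(BJ)/def2-SVP to B3LYP/6-31G(d)//B3LYP-D3(BJ)/def2-SVP raises the barrier, counted from the separated molecules, by 5.0 kcal/mol. In electronic energy in the gas phase, the change from B3LYP-D3(BJ)/def2-SVP to B3LYP-D3(BJ)/6-31G(d)//B3LYP-D3(BJ)/def2-SVP moves the barrier, counted from the separated molecules, by 0.8 kcal/mol, which counts as about the same. In electronic energy in the gas phase, the change from B3LYP-D3(BJ)/def2-SVP to PBE0-D3(BJ)/def2-TZVP//B3LYP-D3(BJ)/def2-SVP raises the barrier, counted from the separated molecules, by 1.6 kcal/mol.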